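The forecaster's first thought on seeing `[H]/N=C1\C[N:9]=[CH:5]N1` and `[H]/N=C1\C[NH+:9]=[C-:5]N1` was that a hydrogen would have to hop between two atoms that are already bonded to each other. As drawn, H5 sits on C5 in the reactant and on N9 in the product. C5-H5 breaks and N9-H5 forms. C5 lies between two ring nitrogens in a five-membered ring, and in the product it carries a formal negative charge while N9 carries a formal positive one. The exocyclic imine group and the methylene group are drawn the same on both sides.

What did the forecaster make of this? The forecaster pictured a cramped bridge in which the hydrogen would span the two neighbouring atoms. It reasoned that the carbon has no lone pair to hand the hydrogen over with, so overlap in the bridge should be poor. The forecaster judged such shifts from carbon to nitrogen to be among the costliest intramolecular hydrogen transfers, and a high barrier was expected. The forecaster thought the product would be the less stable tautomer, although the two flanking nitrogens were expected to soften that cost. From this the forecaster inferred that the transition state should look like the product and be late. The hydrogen was expected to sit almost symmetrically between the two atoms, with the distance to nitrogen guessed as the slightly shorter of the two.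

What has to be known first is where the hydrogen stands at the saddle point. The reacting atoms there form a ring of three atoms, made of C5, H5 and N9. The place to begin is the new bond, for which the optimised structure has N9-H5 at 1.29 Å at the transition state. On that distance, the forecast of 1.30 Å for N9-H5 was 0.01 Å too long, which counts as a hit. As a reference for this bond, the path ends with N9-H5 at 1.01 Å at the product end of the path.

What of the bond that is given up? It begins as C5-H5 at 1.10 Å at the reactant end of the path, and the saddle point shows C5-H5 at 1.28 Å at the transition state. The forecast of 1.32 Å for C5-H5 was 0.04 Å too long, which counts as a hit.

Lengths alone do not tell how much bonding is left, and a second measure is needed. A convention comes with it: by bond order is meant the Wiberg bond order in the IAO basis, by charge the IAO charge, at B3LYP-D3(BJ)/def2-SVP. The bridge then holds an N9-H5 bond order of 0.39 at the transition state and a C5-H5 bond order of 0.49. The bond that the hydrogen spans is the third side of the ring, and the calculation finds an N9-C5 bond order of 1.57.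

Where does the electron density go while the hydrogen is in the bridge? The carbon starts as C5 with a charge of 0.11 e at the reactant end of the path and is found as C5 with a charge of -0.08 e at the transition state. The migrating atom starts as H5 with a charge of 0.15 e at the reactant end of the path and is found as H5 with a charge of 0.28 e at the transition state.

How high is the saddle point? An energy needs its terms stated: energies are given in electronic energy at M06-2X/def2-TZVP//B3LYP-D3(BJ)/def2-SVP in the gas phase, unless something else is named, and a barrier is counted from the minimum at the reactant end of the path. Between the two tautomers lies a 21.6 kcal/mol reaction energy in electronic energy between the minima at the two ends of the path at M06-2X/def2-TZVP//B3LYP-D3(BJ)/def2-SVP in the gas phase. The climb to the three-atom ring comes out as a 69.6 kcal/mol barrier in electronic energy above the minimum at the reactant end of the path at M06-2X/def2-TZVP//B3LYP-D3(BJ)/def2-SVP in the gas phase. Set against this number, the blind forecast of 68.0 kcal/mol for the barrier in electronic energy above the minimum at the reactant end of the path at M06-2X/def2-TZVP//B3LYP-D3(BJ)/def2-SVP in the gas phase was 1.6 kcal/mol too low, which counts as a hit.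

One question remains: how far along the change of bonding does the saddle point lie? As to the course of the path, the path runs in one stage. In terms of bond order, N9-H5 has made 43% of its change in bond order at the transition state, and C5-H5 has made 47% of its change in bond order. Over both bonds, on average the two forming and breaking bonds stand at 45% of their change in bond order, and the computed measure of how evenly they change is a synchronicity of 0.95 at the transition state. Concerning the position of the saddle point, the blind forecast that the transition state would be late does not hold: the saddle point is central.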